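`FC(F)(F)[C:8]#[N+:5][O-:2].CC[CH:1]=[S:3]`

A trifluoromethyl group sits on C8, and an ethyl group and a hydrogen sit on C1, in the step as drawn: `FC(F)(F)[C:8]#[N+:5][O-:2].CC[CH:1]=[S:3]>>CC[C@@H:1]1[O:2][N:5]=[C:8](C(F)(F)F)[S:3]1`. The step drawn here, read from left to right, is a 1,3-dipolar cycloaddition of a nitrile oxide to a thiocarbonyl group.

What are the two molecules on the left? The nitrile oxide is `FC(F)(F)[C:8]#[N+:5][O-:2]`, an open chain of C8, N5 and O2. Its C8-N5 link is drawn as a triple bond, with a formal positive charge on N5 and a formal negative charge on O2. The thiocarbonyl compound is `CC[CH:1]=[S:3]`, with a double bond drawn between S3 and C1 and no formal charges.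

Which bonds are new on the product side? Two bonds form, C8-S3 and O2-C1. Each joins an atom of the nitrile oxide to an atom of the thiocarbonyl group.

Which bonds are gone? No pair of bonded atoms comes apart in the drawing. S3-C1 drops to a single bond, and C8-N5, triple on the left, is drawn double on the right.

What stands on the right? One molecule, `CC[C@@H:1]1[O:2][N:5]=[C:8](C(F)(F)F)[S:3]1`, with a five-membered ring that runs through C1, O2, N5, C8 and S3. The formal charges on N5 and O2 are gone from this drawing. C1 is now a stereocentre, drawn with one configuration.

A single level serves throughout, B3LYP-D3(BJ)/def2-SVP in the gas phase, for geometries and harmonic frequencies too; a reaction energy here is the product side's energy less the reactant side's, taken between the separate, relaxed molecules of the two sides; in this class two molecules become one. This step's reaction energy is -46.5 kcal/mol in electronic energy and -43.2 kcal/mol with zero-point energy: a correction of +3.3 kcal/mol. Zero-point energy is what vibrations hold even at absolute zero; one molecule made from two has more vibrations than the two had together. Taking every class together, over 22,029 computed steps in which two molecules become one, none larger than 28 non-hydrogen atoms, the corrections centre on a median of +4.5 kcal/mol, with four in five between +3.4 kcal/mol and +5.6 kcal/mol; a step of an unknown class can go by this: add 4.5 kcal/mol to its electronic reaction energy, give or take 1.1 kcal/mol. That margin comes from the classes counted, most of them cycloadditions, and holds less often outside them. In this class by itself 71 steps are counted: a median correction of +3.1 kcal/mol, with four in five from +2.5 kcal/mol to +4.1 kcal/mol; the step told here stands inside that range. For a further step of the class: add 3.1 kcal/mol to its electronic reaction energy to obtain the one with zero-point energy; margin 1.0 kcal/mol, as far as that range reaches from the median; the margins told here describe the correction's spread, not the reaction energy's accuracy. For this step the count of molecules alone leads to -42.0 kcal/mol, the calculation to -43.2 kcal/mol: a gap of 1.2 kcal/mol, outside the count's margin of 1.1 kcal/mol. With the class known, -46.5 kcal/mol plus 3.1 kcal/mol comes to -43.4 kcal/mol, which leaves 0.2 kcal/mol to the computed -43.2 kcal/mol, inside the class's margin of 1.0 kcal/mol; of the two the class's rule lands nearer. B3LYP-D3(BJ)/def2-SVP puts this step's electronic reaction energy too high: on the same geometries ωB97M-V/def2-TZVP gives -54.4 kcal/mol.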